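`[Rh+2:6]<-1<-2<-3<-4([O:4]C(=[O:1])C(C)(C)C)(<-[c]5([c]4([c-]3(C)[c]2([c]15C)C)C)C)<-[n:2]1c([nH]c(c2c1n(-c1ccccc1)c(=O)s2)=O)-c1[cH:3]cccc1`

The organic partner is a pair of fused heterocyclic rings held on Rh6 through the ring nitrogen N2, with an aryl ring on the neighbouring carbon, and your question was what it costs to bring the ortho carbon C3 of that aryl onto the metal. Here is the step: `[Rh+2:6]<-1<-2<-3<-4([O:4]C(=[O:1])C(C)(C)C)(<-[c]5([c]4([c-]3(C)[c]2([c]15C)C)C)C)<-[n:2]1c([nH]c(c2c1n(-c1ccccc1)c(=O)s2)=O)-c1[cH:3]cccc1>>[Rh+2:6]<-1<-2<-3<-4<-5(<-[c]6([c]5(C)[c-]2([c]3(C)[c]64C)C)C)([c:3]2ccccc2-c2[n:2]1c1n(-c3ccccc3)c(sc1c([nH]2)=O)=O)<-[O:4]=C(C(C)(C)C)[OH:1]`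

In kind, the step is a metalation of an aromatic carbon by rhodium, with the proton passed to a bound carboxylate. The ligands on Rh6 at the start include pentamethylcyclopentadienyl and pivalate. The pivalate sits on Rh6 through O4, and its carbonyl oxygen O1 stands free. By the drawing, Rh6-C3 and H3-O1 form, and C3-H3 breaks. The complex is a singly charged cation, taken without a counterion. The source of both energies and geometries is a neural network potential named OrbMol v2.

A forecaster saw the kind of step, the drawing and a short note on the start, and no number. The forecaster reasoned that the cationic centre was electrophilic and that pivalate was a fairly strong base, and pictured C3 swinging toward the metal while O1 reached H3, in a concerted motion that closed a metallacycle through N2. It judged the barrier moderate, although the aryl had to twist toward the plane of the fused rings and any chelating contact of the pivalate had to be given up. It also weighed the phenyl group beside N2, which crowded the metal and the methyl-bearing ring, adding strain at the saddle but also destabilising the start somewhat. For the overall energy, it set the gain from the new chelate against the loss of a good anionic oxygen donor on a cation, with the acid still held through O4, and it settled on a step slightly uphill. At the saddle, it pictured the rhodium-carbon bond as almost formed and the carbon-hydrogen bond as well stretched, with the proton in transit to O1.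

Now for the calculation, starting with the geometry. Rh6-C3 comes to 2.26 Å at the transition state, against 3.55 Å in the reactant form and 2.02 Å in the product form. The guess of 2.18 Å for Rh6-C3 in the transition structure lay 0.08 Å too short. C3-H3 is 1.08 Å in the reactant form and 1.31 Å at the transition state. On C3-H3 in the transition state the forecaster gave 1.36 Å, which is 0.05 Å too long. H3-O1 is 1.33 Å at the saddle point and 0.98 Å in the product form. Turn next to the carboxylate arm. Rh6-O4 reads 2.10 Å in the transition structure, against 2.02 Å in the reactant form and 2.16 Å in the product form. Three angles complete the picture of the saddle point. The angle C3-H3-O1 is 161° at the saddle point, and the angle N2-Rh6-C3 is 75° at the saddle point and 78° in the product form. At the saddle point the angle O4-Rh6-C3 comes to 94°.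

Then come the energies. OrbMol v2 was fitted to ωB97M-V/def2-TZVPD; a small network trained at this level on like steps corrected its electronic energies. The electronic energies include no zero-point energy, while a hydrogen moves in this step. Barriers count from the starting form, as gas-phase electronic energy. The step passes through a saddle point 8.9 kcal/mol above the start. The barrier rests on one initial conformer. The barrier is counted from the form with a free carboxylate arm, not from the chelate. The guess for the barrier, 17.0 kcal/mol, proved 8.1 kcal/mol too high. The profile also carries a return barrier of 22.3 kcal/mol. The step ends 13.4 kcal/mol below its start. For the end minus the start the guess came to 2.0 kcal/mol, 15.4 kcal/mol too high.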